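Question: for the cycloaddition `CO[c:1]1[cH:6][cH:3]o[cH:4]1.O=C[CH:9]=[CH2:2]>>CO[C:1]1=[CH:6][C@@H:3]2O[C@H:4]1[C@@H:9](C=O)[CH2:2]2`, how high is the barrier at each of several levels of theory, and how does each number stand against that of the level at which the geometries were found?

Answer. Two bonds have to be made. C3-C2 forms between a ring carbon next to the ring oxygen of `CO[c:1]1[cH:6][cH:3]o[cH:4]1` and the methylene end of `[CH2:2]=[CH:9]C=O`. C4-C9 forms between the other ring carbon next to that oxygen and the alkene carbon that carries the aldehyde group. No bond of either molecule is broken outright. Within the five-membered ring, C3-C6 drops to a single bond, C1-C4 drops to a single bond, and C6-C1 rises to a double bond; C1 is the carbon that bears the methoxy group. In the other molecule, C2-C9 drops to a single bond. The outcome is the oxygen-bridged bicycle `COC1=C[C@H]2C[C@H](C=O)[C@@H]1O2`.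

At the saddle point the reacting atoms C1, C6, C3, C2, C9 and C4 form a ring of six atoms, the approach is exo, and the unsaturated aldehyde is s-cis. The saddle point and the minima on both sides were optimised at B3LYP-D3(BJ)/def2-SVP in the gas phase; every other level is a single point on those geometries.

What is open can be put as questions. How high is the barrier at each level? What does the reaction energy come to at each? Which way, and by how much, does each level shift the barrier? One convention is needed before any energy: what follows is electronic energy at B3LYP-D3(BJ)/def2-SVP in the gas phase wherever nothing else is named, with each barrier counted from the separated molecules.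

Barriers come before anything else. For this saddle point, the barrier in electronic energy above the separated molecules in the gas phase, always with the saddle point and the minima on both sides as optimised at B3LYP-D3(BJ)/def2-SVP, comes to 13.7 kcal/mol at B3LYP-D3(BJ)/def2-SVP, 21.4 kcal/mol at B3LYP/def2-SVP, 17.1 kcal/mol at B3LYP-D3(BJ)/def2-TZVP and 14.6 kcal/mol at M06-2X/6-31G(d).

The reaction energies take the same order of levels. The geometry's own level yields a reaction energy of -13.7 kcal/mol in electronic energy between the separate, relaxed molecules of the two sides at B3LYP-D3(BJ)/def2-SVP in the gas phase. Leaving the dispersion term out yields a reaction energy of -6.7 kcal/mol in electronic energy between the separate, relaxed molecules of the two sides at B3LYP/def2-SVP//B3LYP-D3(BJ)/def2-SVP in the gas phase. The second basis set brings a reaction energy of -9.4 kcal/mol in electronic energy between the separate, relaxed molecules of the two sides at B3LYP-D3(BJ)/def2-TZVP//B3LYP-D3(BJ)/def2-SVP in the gas phase. The remaining level brings a reaction energy of -20.5 kcal/mol in electronic energy between the separate, relaxed molecules of the two sides at M06-2X/6-31G(d)//B3LYP-D3(BJ)/def2-SVP in the gas phase.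

Now the shifts of the barrier against the geometry's own level. As for the dispersion term, at B3LYP-D3(BJ)/def2-SVP, in electronic energy, the D3(BJ) dispersion term lowers the barrier, counted from the separated molecules, by 7.8 kcal/mol. As for the basis set, going from B3LYP-D3(BJ)/def2-SVP to B3LYP-D3(BJ)/def2-TZVP//B3LYP-D3(BJ)/def2-SVP, in electronic energy in the gas phase, raises the barrier, counted from the separated molecules, by 3.4 kcal/mol. As for the remaining level, going from B3LYP-D3(BJ)/def2-SVP to M06-2X/6-31G(d)//B3LYP-D3(BJ)/def2-SVP, in electronic energy in the gas phase, moves the barrier, counted from the separated molecules, by 0.9 kcal/mol, which counts as about the same. Outside that comparison, ωB97M-V/def2-TZVP, which benchmarks usually find more accurate, gives this step a barrier of 18.1 kcal/mol and a reaction energy of -18.5 kcal/mol on the same geometries.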